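`c1ccc([N+:4](=[CH2:1])[O-:7])cc1.O=C1OC[CH:6]=[CH:8]1>>O=C1OC[C@@H:6]2[CH2:1][N:4](c3ccccc3)[O:7][C@H:8]12`

`C1CC1[N+:4](=[CH2:1])[O-:7].O=C1OC[CH:6]=[CH:8]1>>O=C1OC[C@H:6]2[CH2:1][N:4](C3CC3)[O:7][C@@H:8]12`

One class holds both reactions shown: taken from left to right as drawn, either one is a 1,3-dipolar cycloaddition of a nitrone to an alkene.

In the phenyl member and the cyclopropyl member alike, the left-hand side holds the same alkene, a cyclic ester of five ring atoms with the double bond C6-C8 in its ring. C8 is bonded to the carbonyl carbon, and C6 to the ring methylene group. The other molecule on the left is a nitrone in each case: the methylene carbon C1 is double-bonded to N4, and N4 is singly bonded to O7. N4 carries a formal positive charge and O7 a formal negative charge. The right-hand side of each reaction is a single uncharged molecule. It has two bonds that the left-hand side lacks, C1-C6 and O7-C8. C1-N4 drops to a single bond, and C6-C8 drops to a single bond. A new ring of five atoms closes, running C6, C1, N4, O7, C8, and it shares C6-C8 with the ester ring. The one group that is changed is the substituent on N4: a phenyl ring in the phenyl member, a cyclopropyl ring in the cyclopropyl member. On the left-hand side this group stands on N4, an atom of the changing bond C1-N4. On the right-hand side it stands on N4 again, now a member of the new ring, next to C1 and O7, which carry new bonds.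

Right-hand side less left-hand side, taken between the separate, relaxed molecules of the two sides: that is either member's reaction energy; lower means further towards the negative; at 1.0 kcal/mol or less apart, two reaction energies are too close to call; reactants and products keep their gas-phase structures, and the solvent model is applied to these in a single-point calculation; only the medium changes; the reaction energies stay electronic and at B3LYP-D3(BJ)/def2-SVP. The reaction energies in the gas phase are -31.8 kcal/mol (the phenyl member) and -26.2 kcal/mol (the cyclopropyl member); the two differ by 5.6 kcal/mol, with the phenyl member the lower. Taken in a conductor-like polarizable continuum model of acetonitrile, the reaction energy is -28.5 kcal/mol in the phenyl member's case and -23.0 kcal/mol in the cyclopropyl member's; the two differ by 5.5 kcal/mol, with the phenyl member the lower. Run the cyclopropyl member's reaction forwards and the phenyl member's backwards, on paper: the energy of that exchange is the cyclopropyl member's reaction energy less the phenyl member's. On going from the gas phase to the conductor-like model of acetonitrile the reaction energy of the phenyl member shifts by +3.3 kcal/mol, the one of the cyclopropyl member by +3.2 kcal/mol; that takes the difference from +5.6 kcal/mol to +5.5 kcal/mol: a change of 0.1 kcal/mol. For this class the count runs over 286 pairs, which draw on 353 reactions: one reaction energy shifts by 3.9 kcal/mol and a pair's difference by 0.7 kcal/mol (median sizes); in eight pairs out of ten the difference changes by 1.4 kcal/mol at most; for the 195 pairs that can be ranked in the gas phase, the ranking in the conductor-like model of acetonitrile is the same in 161, reversed in none and too close to call in 34; this pair was itself counted. Given a further pair from this class, take the difference in the conductor-like model of acetonitrile to be its value in the gas phase: within 1.4 kcal/mol of that value eight times out of ten; the ranking is kept in 161 of 195 ranked pairs; for a single reaction energy the median shift is 3.9 kcal/mol, two times the difference's 0.7 kcal/mol or more; the counts compare one setting with the other and give no verdict on the continuum model. The rule, applied to this pair, misses by 0.1 kcal/mol, within the 1.4 kcal/mol allowed; in the gas phase as in the conductor-like model of acetonitrile, the lower reaction energy belongs to the phenyl member.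

How often such an estimate holds was counted on some computed cases of the class; for further cases it may hold less often.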